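The forecaster thought at once of a ring closure between a three-atom unit and a double bond. The structures allow that much to be read directly. One molecule is `CN(C)C(=O)[CH:8]=[N+:1]=[N-:3]`, where C8 carries a dimethylamide group and is joined to N1, which in turn is joined to the terminal N3. The other is `[CH2:4]=[CH:2]C(N)=O`, where C2 bears a primary amide group and C4 is the methylene end. In the product `CN(C)C(=O)[C@H:8]1[CH2:4][C@@H:2](C(N)=O)[N:3]=[N:1]1` the atoms C8, N1, N3, C2 and C4 make up a ring of five. C8-C4 forms and N3-C2 forms. C4-C2 drops to a single bond, and so does C8-N1.

The forecaster reasoned that C8 would act as the nucleophilic end of its molecule, even with the amide group next to it. It thought that the amide on the alkene would polarise the double bond and that C4 would be the electrophilic, unsubstituted end. The carbon-carbon contact was therefore expected to be the tighter of the two at the saddle point, and the nitrogen-carbon contact was expected to be the longer one. On the height of the climb, the forecaster argued that two partners each carrying an amide group would be only a moderate electronic match. It also reasoned that the acyl group would stabilise the diazo partner, so the barrier should lie somewhat above that of the simplest parent addition while staying in the usual range for ring closures of this kind. Both contacts were expected to stand well away from their final lengths, with the two fragments still largely intact. From that the forecaster concluded that the transition state would be early.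

Now to what the calculation has. For naming, partner A is `CN(C)C(=O)[CH:8]=[N+:1]=[N-:3]`, which bears N1, N3 and C8, and partner B is `[CH2:4]=[CH:2]C(N)=O`, which bears C2 and C4. As to the course of the reaction, the path runs in one stage, and the reacting atoms form a ring of five atoms at the saddle point.

Geometry comes next. The optimised saddle point has C8-C4 measuring 2.13 Å at the transition state, against C8-C4 measuring 1.54 Å at the product end of the path. On this carbon-carbon contact, the blind forecast of 2.22 Å for C8-C4 at the transition state was 0.09 Å too long, which counts as a hit. The other new bond appears with N3-C2 measuring 2.39 Å, to be set beside N3-C2 measuring 1.49 Å at the product end of the path. The blind forecast of 2.50 Å for N3-C2 at the transition state was 0.11 Å too long, which counts as a hit.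

How far have the electrons moved at that point? A word on definitions: charges are IAO charges and bond orders are Wiberg bond orders in the IAO basis, at B3LYP-D3(BJ)/def2-SVP. For the two new bonds, the bond order of C8-C4 at the transition state, 0.41, is larger than that of N3-C2, 0.25. The bonds already present in the starting molecules show a bond order of 1.23 for C8-N1 at the transition state, a bond order of 1.53 for C4-C2 and a bond order of 2.31 for N1-N3. Between the two molecules, partner A has given up 0.11 e of charge at the transition state. The frontier orbitals can be looked at in both directions, and the gap from the HOMO of partner B to the LUMO of partner A at B3LYP-D3(BJ)/def2-SVP, 5.0 eV, is smaller than the gap from the HOMO of partner A to the LUMO of partner B at B3LYP-D3(BJ)/def2-SVP, 5.5 eV. Averaged over the new bonds, the two forming bonds have made 33% of their change in bond order on average at the transition state. Regarding where the saddle point lies along the way, the blind forecast that the transition state would be early holds: the transition state is early.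

That leaves the energies, and a convention is needed: energies are given in enthalpy at ωB97M-V/def2-TZVP//B3LYP-D3(BJ)/def2-SVP in the gas phase, unless something else is named, and a barrier is counted from the separated molecules. The overall change from starting molecules to ring is a reaction energy in enthalpy between the separate, relaxed molecules of the two sides at ωB97M-V/def2-TZVP//B3LYP-D3(BJ)/def2-SVP in the gas phase that comes to -33.1 kcal/mol. A surrounding medium was modelled as well. For the polar case, going from the gas phase to the SMD (solvation model based on density) continuum model of acetonitrile at B3LYP-D3(BJ)/def2-SVP, in electronic energy, raises the barrier, counted from the separated molecules, by 2.6 kcal/mol. For the other medium, going from the gas phase to the SMD (solvation model based on density) continuum model of toluene at B3LYP-D3(BJ)/def2-SVP, in electronic energy, raises the barrier, counted from the separated molecules, by 1.3 kcal/mol. The choice of functional matters for the climb. With the geometry method itself one finds a barrier of 8.2 kcal/mol in enthalpy above the separated molecules at B3LYP-D3(BJ)/def2-SVP in the gas phase. Two further methods yield a barrier of 10.9 kcal/mol in enthalpy above the separated molecules at M06-2X/6-31G(d)//B3LYP-D3(BJ)/def2-SVP in the gas phase and a barrier of 15.5 kcal/mol in enthalpy above the separated molecules at ωB97X-D/def2-TZVP//B3LYP-D3(BJ)/def2-SVP in the gas phase. The reference method returns a barrier of 14.1 kcal/mol in enthalpy above the separated molecules at ωB97M-V/def2-TZVP//B3LYP-D3(BJ)/def2-SVP in the gas phase. Set against that value, the blind forecast of 18.0 kcal/mol for the barrier in enthalpy above the separated molecules at ωB97M-V/def2-TZVP//B3LYP-D3(BJ)/def2-SVP in the gas phase was 3.9 kcal/mol too high.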